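First, the forecaster thought of a very reactive dipole and a triple bond that should take it up. Drawn with labels, the step is `c1ccc([C:7]#[N+:8][CH2-:4])cc1.C[C:5]#[C:1]c1ncco1>>C[C:5]1=[C:1](c2ncco2)[CH2:4][N:8]=[C:7]1c1ccccc1`. The step drawn here, read from left to right, is a 1,3-dipolar cycloaddition of a nitrile ylide to an alkyne. Partner A is `[CH2-:4][N+:8]#[C:7]c1ccccc1`, which bears C4, C7 and N8, and partner B is `C[C:5]#[C:1]c1ncco1`, which bears C1 and C5.

What can be read off the drawing? In partner A, C4 is the methylene end and bears a formal negative charge, N8 bears a formal positive charge, and C7 carries the phenyl group. In partner B, C5 carries the methyl group and C1 carries the oxazole ring. Two bonds form, C7-C5 and C4-C1. The triple bond between C5 and C1 is drawn double in the product, as is the one between C7 and N8, and C4 is joined to N8 by a single bond. The product holds a five-membered ring with one nitrogen atom in it.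

How high should the climb be? The forecaster reasoned that a dipole this reactive should face a low barrier. It argued that closing the ring should be strongly exothermic. It pictured the free energy barrier from the complex as a small electronic barrier plus the entropic cost of organizing the two partners.

Where on the path should the saddle point lie? The forecaster expected an early transition state from so reactive a dipole and so exothermic a closure. Both forming bonds should still stand short of their product lengths there.

Should the two forming bonds look alike? The forecaster judged C4 to be the nucleophilic, carbanion-like end of the dipole, probably mistakenly, since in a nitrile ylide like this one the nucleophilic end is usually the nitrile carbon, C7. From that premise it reasoned that C4 would lead the attack and that C7 would come later. C4-C1 should then be the shorter of the two at the saddle point, and C7-C5 should still be long.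

Turning to the calculation, the level is ωB97M-V/def2-TZVP//B3LYP-D3(BJ)/def2-SVP in the gas phase and the energies are given in free energy (harmonic, 1 atm), unless something else is named; a barrier is counted from the complex of the two partners.

How high is the climb? In the calculation, the barrier in free energy (harmonic, 1 atm) above the complex of the two partners in the gas phase, always with the saddle point and the minima on both sides as optimised at B3LYP-D3(BJ)/def2-SVP, comes to 12.9 kcal/mol at B3LYP-D3(BJ)/def2-SVP, 13.6 kcal/mol at M06-2X/6-311+G(d,p), 11.7 kcal/mol at PBE0-D3(BJ)/def2-TZVP, 14.8 kcal/mol at ωB97X-D/def2-SVP and 13.5 kcal/mol at ωB97M-V/def2-TZVP. The blind forecast of 12.0 kcal/mol for the barrier in free energy (harmonic, 1 atm) above the complex of the two partners at ωB97M-V/def2-TZVP//B3LYP-D3(BJ)/def2-SVP in the gas phase came out 1.5 kcal/mol too low, which counts as a hit.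

What separates the two ends of the path? The step comes with a -82.1 kcal/mol reaction energy in free energy (harmonic, 1 atm) between the minima at the two ends of the path at ωB97M-V/def2-TZVP//B3LYP-D3(BJ)/def2-SVP in the gas phase.

Which frontier orbitals lie closest? Partner A has the HOMO of partner A at -5.4 eV at B3LYP-D3(BJ)/def2-SVP and the LUMO of partner A at -1.6 eV at B3LYP-D3(BJ)/def2-SVP. Partner B has the HOMO of partner B at -6.4 eV at B3LYP-D3(BJ)/def2-SVP and the LUMO of partner B at -1.0 eV at B3LYP-D3(BJ)/def2-SVP. Across the two partners, the gap from the HOMO of partner A to the LUMO of partner B at B3LYP-D3(BJ)/def2-SVP, 4.4 eV, is smaller than the gap from the HOMO of partner B to the LUMO of partner A at B3LYP-D3(BJ)/def2-SVP, 4.9 eV.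

What does the saddle point look like? The optimised structure places C4-C1 at 2.48 Å at the transition state. The forecast of 2.15 Å for C4-C1 came out 0.33 Å too short. The same structure has C7-C5 at 2.51 Å. The forecast of 2.60 Å for C7-C5 came out 0.09 Å too long, which counts as a hit. For comparison, the finished ring shows C7-C5 at 1.49 Å at the product end of the path and C4-C1 at 1.50 Å.

What do the electrons say at that point? By bond order is meant the Wiberg bond order in the IAO basis, by charge the IAO charge, at B3LYP-D3(BJ)/def2-SVP. In the optimised structure, the bond order of C7-C5 at the transition state, 0.19, and that of C4-C1, 0.18, are about the same. The bonds of the two partners stand at a C5-C1 bond order of 2.49 at the transition state and a C4-N8 bond order of 1.52.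

The alkyne carbons come next. The calculation assigns a charge of -0.10 e on C1 at the reactant end of the path and a charge of -0.14 e on C1 at the transition state. Its other end has a charge of 0.03 e on C5 at the reactant end of the path and a charge of 0.00 e on C5 at the transition state.

How far has the step come at the saddle point? The path runs in one stage. C7-C5 and C4-C1 are about equally far along at the transition state. The two forming bonds have made 18% of their change in bond order on average at the transition state. The blind forecast that the transition state would be early holds: the transition state is early.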